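Exam question: for the step `Br[C:5]#[N+:1][O-:3].C[C:7](C)=[N:6]CC#N>>C[C:7]1(C)[O:3][N:1]=[C:5](Br)[N:6]1CC#N`, which numbers can be quoted as the barrier of its one saddle point, and what does each of them count?

Two bonds have to be made, C5-N6 and O3-C7, and none has to be broken outright. In `[O-:3][N+:1]#[C:5]Br`, C5 carries the bromine and is triple-bonded to N1, which carries O3. In `C[C:7](C)=[N:6]CC#N`, C7 carries two methyl groups and is double-bonded to N6, which carries a methylene group bearing the cyano group. C5-N6 joins the carbon of one molecule to the nitrogen of the other, and the new bond O3-C7 joins the oxygen to the imine carbon. N6-C7 drops to a single bond, and C5-N1 goes from a triple to a double bond. The atoms C5, N1, O3, C7 and N6 make up the five-membered ring of `CC1(C)ON=C(Br)N1CC#N`.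

The step drawn here, read from left to right, is a 1,3-dipolar cycloaddition of a nitrile oxide to an imine.

How high does the saddle point stand on the way to this ring? And how does that height change with the kind of energy, the level of theory and the medium?

A common footing comes before any figure. Energies are given in electronic energy at ωB97M-V/def2-TZVP//B3LYP-D3(BJ)/def2-SVP in the gas phase, unless something else is named, and a barrier is counted from the separated molecules. On that footing the calculation places the saddle point at a barrier of 9.3 kcal/mol in electronic energy above the separated molecules at ωB97M-V/def2-TZVP//B3LYP-D3(BJ)/def2-SVP in the gas phase.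

The kinds of energy come next, one after the other. The zero-point correction brings a barrier of 10.0 kcal/mol in electronic energy with zero-point energy above the separated molecules at ωB97M-V/def2-TZVP//B3LYP-D3(BJ)/def2-SVP in the gas phase. The thermal step to enthalpy brings a barrier of 9.3 kcal/mol in enthalpy above the separated molecules at ωB97M-V/def2-TZVP//B3LYP-D3(BJ)/def2-SVP in the gas phase.

The free energy of activation is the difference in Gibbs energy between the transition state and the reactants in their standard state.

For this quantity the calculation has a barrier of 22.4 kcal/mol in free energy (harmonic, 1 atm) above the separated molecules at ωB97M-V/def2-TZVP//B3LYP-D3(BJ)/def2-SVP in the gas phase. The treatment of the low modes brings a barrier of 22.3 kcal/mol in free energy (low modes after Grimme, 1 atm) above the separated molecules at ωB97M-V/def2-TZVP//B3LYP-D3(BJ)/def2-SVP in the gas phase. A change of standard state brings a barrier of 20.4 kcal/mol in free energy (low modes after Grimme, 1 M) above the separated molecules at ωB97M-V/def2-TZVP//B3LYP-D3(BJ)/def2-SVP in the gas phase. Its harmonic partner is a barrier of 20.5 kcal/mol in free energy (harmonic, 1 M) above the separated molecules at ωB97M-V/def2-TZVP//B3LYP-D3(BJ)/def2-SVP in the gas phase.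

What happens on the same geometries at other levels of theory? On the geometries optimised at B3LYP-D3(BJ)/def2-SVP, the saddle point's and those of the minima on both sides, the barrier in electronic energy above the separated molecules in the gas phase comes to 3.8 kcal/mol at B3LYP-D3(BJ)/def2-SVP, 7.0 kcal/mol at B3LYP-D3(BJ)/def2-TZVP, 12.2 kcal/mol at M06-2X/def2-TZVP and 9.3 kcal/mol at ωB97M-V/def2-TZVP. Read as shifts, in electronic energy in the gas phase, the change from B3LYP-D3(BJ)/def2-SVP to B3LYP-D3(BJ)/def2-TZVP//B3LYP-D3(BJ)/def2-SVP raises the barrier, counted from the separated molecules, by 3.2 kcal/mol. Likewise, in electronic energy in the gas phase, the change from B3LYP-D3(BJ)/def2-SVP to M06-2X/def2-TZVP//B3LYP-D3(BJ)/def2-SVP raises the barrier, counted from the separated molecules, by 8.4 kcal/mol.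

The medium comes last, in four continuum treatments. In the first, going from the gas phase to a conductor-like polarizable continuum model of acetonitrile at B3LYP-D3(BJ)/def2-SVP, in electronic energy, raises the barrier, counted from the separated molecules, by 1.3 kcal/mol. In the second, going from the gas phase to the SMD (solvation model based on density) continuum model of acetonitrile at B3LYP-D3(BJ)/def2-SVP, in electronic energy, moves the barrier, counted from the separated molecules, by 0.5 kcal/mol, which counts as about the same. In the third, going from the gas phase to a conductor-like polarizable continuum model of toluene at B3LYP-D3(BJ)/def2-SVP, in electronic energy, moves the barrier, counted from the separated molecules, by 0.8 kcal/mol, which counts as about the same. In the fourth, going from the gas phase to the SMD (solvation model based on density) continuum model of toluene at B3LYP-D3(BJ)/def2-SVP, in electronic energy, moves the barrier, counted from the separated molecules, by 0.9 kcal/mol, which counts as about the same.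

Where does the step lead? The step shows a -38.2 kcal/mol reaction energy in electronic energy between the minima at the two ends of the path at B3LYP-D3(BJ)/def2-SVP in the gas phase. The path ends with a -45.2 kcal/mol reaction energy in electronic energy between the minima at the two ends of the path at ωB97M-V/def2-TZVP//B3LYP-D3(BJ)/def2-SVP in the gas phase.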